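We put the first reaction, `C[CH2:2]C(O)[N:12]=[O:6]>>C[C@@H:2]1[C@H](O)[N@H+:12]1[O-:6]`, on the left of the board and the second reaction, `C=[C:3]([N:7]=O)/[C:11](C)=[N:1]/O>>C=[C:3]=[C:11](C)[N:1](O)[N:7]=O`, on the right. We go through both drawings slowly, marker in hand, atom by atom, and we read only what the lines say.

Take the left side first. What goes in is a short carbon chain: a methyl group, then C2, then a carbon that bears a hydroxyl group and a nitroso group. The nitrogen of that nitroso group is N12 and its oxygen is O6. C2 is a methylene carbon, holding H2 and one further hydrogen.

What changes? H2 moves off C2 and lands on N12, and C2 takes up N12 as a new neighbour. In bond terms, C2-H2 breaks. N12-H2 forms, and C2-N12 forms in the same step. N12-O6 drops to a single bond.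

Now we look at what stands at the end that was missing at the start. C2, N12 and the carbon with the hydroxyl group make a ring of three atoms. N12 starts with two neighbours and ends with four: C2, the former H2, O6 and the carbon with the hydroxyl group. The drawing gives N12 a formal plus charge and O6 a formal minus charge. The methyl group and the hydroxyl group keep their places on the chain, and the carbon that bears the hydroxyl group becomes a ring member. On the left of the board, then, we have a hydrogen shift and a ring closure on a small chain.

Each barrier is counted from the minimum at the reactant end of the path; all stand at ωB97M-V/def2-TZVP on geometries from B3LYP-D3(BJ)/def2-SVP in the gas phase. A frequency calculation at B3LYP-D3(BJ)/def2-SVP gives the zero-point and thermal terms; the temperature is 298.15 K. The first reaction's barrier in kcal/mol: electronic energy 51.8; with zero-point energy 48.4; enthalpy 48.3; free energy (harmonic, 1 atm) 48.6; free energy (low modes after Grimme, 1 M) 48.5.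

Now the right side of the board, the second reaction. What goes in is a branched chain. C3 carries a methylene end through a double bond, and it bears the nitroso group through N7. C11 sits next to C3, with a methyl group on it and a double bond to N1, and N1 bears a hydroxyl group. Three double bonds stand in this drawing: methylene carbon to C3, C11 to N1, and N7 to its oxygen.

Here a whole nitroso group travels. C3-N7 breaks and N1-N7 forms. The four named atoms run in a chain, N7, C3, C11, N1, and the new bond joins the two ends of that chain. C11-C3 rises to a double bond, and C11-N1 drops to a single bond.

At the end C3 stands between two double bonds, one to the methylene carbon and one to C11. N1 holds three single bonds, to C11, to the hydroxyl oxygen and to N7, and N7 keeps its oxygen. The product is an open chain, drawn with no ring and no formal charge. Every hydrogen, on the methyl group, on the methylene end and on the hydroxyl group, stays where the drawing has it at the start.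

From electronic energy to free energy, the second reaction's barrier in kcal/mol reads 51.9 (electronic energy), 49.7 (zero-point energy added), 49.7 (enthalpy), 50.0 (free energy, harmonic, 1 atm), 49.8 (free energy, low modes after Grimme, 1 M). A move of the standard state from 1 atm to 1 M changes neither free-energy barrier: one species goes in and one saddle point comes out in each reaction. The low modes' treatment after Grimme moves the first reaction's barrier by about -0.1 and the second's by about -0.1 kcal/mol in the last step, apart from the standard state.

Back to the two drawings, now next to each other. Each starts with a hydroxyl group and a nitroso group on a small carbon chain, and in each a nitroso nitrogen ends up bonded to an atom it starts apart from. The products part ways: the left drawing ends in a ring with formal charges on two neighbouring atoms, the right one in an open chain with two double bonds in a row and a single bond between two nitrogens. On the left a hydrogen travels, and on the right a nitroso group travels. Across the pair, in the first reaction a hydrogen is among the atoms whose bonds form or break, in the second reaction none is; both start from one molecule and end as one; the two are paired because their electronic barriers lie within 5.0 kcal/mol, their heavy atoms within three, they share no molecule and are not of one class.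

The two barriers, within 1.0 kcal/mol of each other in electronic energy, lie 1.3 kcal/mol apart in free energy (low modes after Grimme, 1 M), the second reaction's the higher. Zero-point energy changes the first reaction's barrier less the second's by -1.2, the step to enthalpy by -0.1, the step to free energy by 0.0 and the last step by +0.1 kcal/mol: -1.2 kcal/mol in all, from -0.1 kcal/mol in electronic energy to -1.3 kcal/mol in free energy (low modes after Grimme, 1 M); a plus raises the first reaction's barrier against the second's. The largest of the four parts is that of zero-point energy; in 74 of every 100 pairs of this kind (a hydrogen at the changing bonds in one reaction alone; both from one molecule to one) chosen as this one is, computed alike, in which one step leads at all, the same step leads. With zero-point energy the first reaction's barrier changes by -3.4 and the second reaction's by -2.2 kcal/mol: the lower step is the first reaction's.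

In the drawing that ends in the nitrogen ring, C2-H2 sits on the chain carbon between the methyl group and the carbon that bears the hydroxyl group.

Counted off the drawings, the first reaction has seven bonds to hydrogen at its start and the second six. The first reaction has seven modes above 2,500 cm-1 in the reactant and six at the saddle point; the second has six and six; in both the first count equals the number of bonds to hydrogen atoms; in the first reaction one bond to hydrogen breaks, C2-H2, and one such mode is missing at the saddle point; in the second reaction none breaks and none is missing. The first reaction's zero-point step has -4.1 from the modes above 2,500 cm-1 and +0.7 kcal/mol from all other modes together, the second's -0.4 and -1.8 kcal/mol: the part of the modes above 2,500 cm-1 is the lower in the first reaction. In this pair, as in 79 of 100 of its kind, the lower zero-point step is that of the reaction with a hydrogen among the atoms whose bonds form or break; here every pair of the kind is counted, whichever step leads, and only the two zero-point steps are compared. The modes above 2,500 cm-1 are the stretches of the bonds to hydrogen; in the first reaction the hydrogen whose bond breaks has no such stretch at the saddle point, and that stretch's zero-point energy comes off the barrier; the modes above 2,500 cm-1 put 3.7 kcal/mol between the two zero-point steps, and all other modes together close 2.5 kcal/mol of that gap again.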